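The ring in which the bonds change has six atoms, and the reaction as drawn shows all of them: `COC/[CH:9]=[CH:8]/[CH:5]=[CH2:1].c1coc([CH:2]=[O:4])n1>>COC[C@H:9]1[CH:8]=[CH:5][CH2:1][O:4][C@@H:2]1c1ncco1`. C9, C8, C5 and C1 are the four-carbon stretch of `[CH2:1]=[CH:5]/[CH:8]=[CH:9]/COC`, and C2 and O4 are the aldehyde group of `[O:4]=[CH:2]c1ncco1`. As drawn, from left to right, this step is a hetero-Diels-Alder reaction of a diene with a heterodienophile. The drawing shows two new bonds: C9-C2 forms and C1-O4 forms. C9-C8 drops to a single bond, C5-C1 drops to a single bond and C2-O4 drops to a single bond, while C8-C5 rises to a double bond. The product is a six-membered ring holding O4, with the methoxymethyl group on C9 and the five-membered oxazole ring on C2. The transition state of this path is the exo one.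

Before I plan around a computed barrier, I want to know what it counts from. How high is the saddle point? From which starting point? And how far does the figure move when the energy method changes and the structures stay put?

For the figures, here the level is ωB97M-V/def2-TZVP//B3LYP-D3(BJ)/def2-SVP in the gas phase, energies are told in electronic energy and a barrier is measured from the separated molecules, save where something else is named. The calculation gives the step a barrier of 22.8 kcal/mol in electronic energy above the separated molecules at ωB97M-V/def2-TZVP//B3LYP-D3(BJ)/def2-SVP in the gas phase.

The two molecules also form a complex, and that minimum at the reactant end of the path is a starting point of its own. Counted from there, the same saddle point carries a barrier of 26.4 kcal/mol in electronic energy above the complex of the two partners at ωB97M-V/def2-TZVP//B3LYP-D3(BJ)/def2-SVP in the gas phase. How far apart do the two zeros lie on the geometry's own level? Counted from the complex of the two partners the barrier in electronic energy at B3LYP-D3(BJ)/def2-SVP in the gas phase is 5.2 kcal/mol higher than counted from the separated molecules. Keep basis-set superposition in mind: with a double-zeta basis, partners that sit close use each other's basis functions, so the complex and the saddle point both come out a few kcal/mol too low relative to the separated molecules.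

Now I leave the starting point alone and turn to the energy method. The structures are frozen, and only the method that prices them changes. What does each method say? Keeping the structures of the saddle point and of the minima on both sides as B3LYP-D3(BJ)/def2-SVP gave them, the barrier in electronic energy above the separated molecules in the gas phase is 17.7 kcal/mol at B3LYP-D3(BJ)/def2-SVP, 18.6 kcal/mol at M06-2X/6-31G(d), 21.0 kcal/mol at ωB97X-D/def2-SVP, 25.2 kcal/mol at ωB97X-D/def2-TZVP and 22.8 kcal/mol at ωB97M-V/def2-TZVP.

Each of these can be read against the method that produced the structures. Taking them in turn, from B3LYP-D3(BJ)/def2-SVP to M06-2X/6-31G(d)//B3LYP-D3(BJ)/def2-SVP the barrier, counted from the separated molecules, moves by 0.9 kcal/mol: the two values count as about the same; both barriers are in electronic energy in the gas phase. Next, from B3LYP-D3(BJ)/def2-SVP to ωB97X-D/def2-SVP//B3LYP-D3(BJ)/def2-SVP the barrier, counted from the separated molecules, rises by 3.3 kcal/mol; both barriers are in electronic energy in the gas phase. Then, from B3LYP-D3(BJ)/def2-SVP to ωB97X-D/def2-TZVP//B3LYP-D3(BJ)/def2-SVP the barrier, counted from the separated molecules, rises by 7.5 kcal/mol; both barriers are in electronic energy in the gas phase.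

Where does the step lead once the ring has closed? The path ends with a reaction energy of -20.5 kcal/mol in electronic energy between the minima at the two ends of the path at B3LYP-D3(BJ)/def2-SVP in the gas phase. The step has a reaction energy of -24.5 kcal/mol in electronic energy between the minima at the two ends of the path at ωB97M-V/def2-TZVP//B3LYP-D3(BJ)/def2-SVP in the gas phase.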